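Which bonds change in the step `CC(C)[C:4]1=[C:5](C)[CH2:2][S:3](=O)(=O)[CH2:7]1>>CC(C)[C:4]([C:5](C)=[CH2:2])=[CH2:7].O=[S:3]=O`, and between which labelled atoms?

A sulfonyl group, S3 with its two oxygen atoms, stands between the methylene carbons C2 and C7; next to these sit C5, which bears a methyl group, and C4, which bears an isopropyl group. As drawn, from left to right, this step is a cheletropic loss of sulfur dioxide from a 3-sulfolene to a diene. The reactant `C[C:5]1=[C:4](C(C)C)[CH2:7][S:3](=O)(=O)[CH2:2]1` is a single molecule built on a five-membered ring of one sulfur atom and four carbon atoms, with one carbon-carbon double bond in the ring. The product side holds two molecules: the open-chain diene `[CH2:2]=[C:5](C)[C:4](=[CH2:7])C(C)C` and sulfur dioxide `O=[S:3]=O`. Both bonds from sulfur to carbon are gone: C7-S3 breaks, and C2-S3 breaks. No new bond joins two atoms that stand apart in the reactant. C7-C4 rises to a double bond, and C5-C2 rises to a double bond. C4-C5, the double bond of the ring, drops to a single bond. In the diene, C2 and C7 are the two methylene ends, while C4 and C5 are the inner carbons that carry the isopropyl and methyl groups.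

The class is one in which one molecule becomes two; for both reaction energies the reactant side's energy is taken off the product side's: a difference between the separate, relaxed molecules of the two sides; geometries, harmonic frequencies and energies are all computed at B3LYP-D3(BJ)/def2-SVP in the gas phase. A correction of -3.4 kcal/mol leads from this step's reaction energy of 12.6 kcal/mol in electronic energy to 9.2 kcal/mol with zero-point energy. Splitting one molecule into two turns some vibrations into free motion; each vibration holds zero-point energy even at absolute zero, and the product side carries less of that energy. Over all 8,144 computed steps in which one molecule becomes two, whatever their class, none larger than 24 non-hydrogen atoms, the middle one of the corrections is -3.8 kcal/mol; four in five stay between -5.0 kcal/mol and -2.4 kcal/mol; a step of an unknown class can go by this: take 3.8 kcal/mol off its electronic reaction energy, give or take 1.4 kcal/mol. In this class by itself 493 steps are counted: a median correction of -3.5 kcal/mol, with four in five from -3.8 kcal/mol to -3.2 kcal/mol; this step lies inside that range. With the class known, take 3.5 kcal/mol off a further step's electronic reaction energy to get the one with zero-point energy, with a margin of 0.3 kcal/mol (how far that range reaches from its median); it is the correction's spread that the margin measures: how accurate the reaction energy is at this level is another matter. This step by the coarser rule: 8.8 kcal/mol, against 9.2 kcal/mol from the calculation, a gap of 0.4 kcal/mol, inside that rule's margin of 1.4 kcal/mol. The class's rule on this step: 12.6 kcal/mol less 3.5 kcal/mol gives 9.1 kcal/mol, 0.1 kcal/mol from the computed 9.2 kcal/mol, inside the class's margin of 0.3 kcal/mol; on this step the class's rule is the closer of the two. A basis as small as def2-SVP describes oxidised sulfur poorly. With the geometries unchanged, a better level, ωB97M-V/def2-TZVP, gives this step an electronic reaction energy of +21.1 kcal/mol.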